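I start from the drawing: `C[N:7]=[N+:2]=[N-:1].C[C:3]#[C:8]c1ccc(F)cc1>>C[n:7]1[n:2][n:1][c:8](-c2ccc(F)cc2)[c:3]1C`. Two bonds have to be made, N7-C3 and N1-C8. Nothing has to break outright. I read the labels again to be sure of them. The first partner, `C[N:7]=[N+:2]=[N-:1]`, is a chain of three nitrogens. N7 carries the methyl group, N2 is the central nitrogen and N1 is the terminal one. The second partner, `C[C:3]#[C:8]c1ccc(F)cc1`, has a triple bond between C3 and C8. C3 carries a methyl group, and C8 carries the ring.

Now I connect the ends. N7 goes to C3. N1 goes to C8. N2 remains between N7 and N1. C3-C8 remains a bond too, drawn triple in the starting molecule and as a ring bond in the product. I walk round the reacting atoms: N7, N2, N1, C8, C3. That makes a ring of five atoms at the transition state, and every member has this ring. The product, `Cc1c(-c2ccc(F)cc2)nnn1C`, keeps those five atoms as its new ring, three nitrogens and two carbons in a row.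

So what varies? The chain of three nitrogens is the same in all six members, and C3 keeps its methyl group. The group on C8 is what changes. That group is bonded directly to a reacting atom. I sort the six by what is drawn. Five carry a phenyl ring, and one carries the oxazol-2-yl group.

Among the five, the place of the substituent sorts them further. In the 4-fluorophenyl and 4-chlorophenyl members, the halogen stands on the ring carbon opposite the one joined to C8. In the 3-cyanophenyl member, the cyano group stands two ring bonds from that joined carbon. In the 3,5-difluorophenyl member, a fluorine stands two ring bonds away on each side. In the 2-chlorophenyl member, `C[C:3]#[C:8]c1ccccc1Cl`, the chlorine stands on the ring carbon right beside the joined carbon. The oxazol-2-yl member, `C[C:3]#[C:8]c1ncco1`, has a ring of five atoms in that place, and the carbon joined to C8 lies between the ring oxygen and the ring nitrogen.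

That gives me my questions. How high is the barrier in each member? What else changes from member to member along with it? I take one quantity at a time.

Barriers come now. The level here is ωB97M-V/def2-TZVP//B3LYP-D3(BJ)/def2-SVP in the gas phase and the kind of energy electronic energy, save where another is named; a barrier is measured from the complex of the two partners.

I begin with the pair that has a halogen on the opposite ring carbon. In the calculation, the barrier in electronic energy above the complex of the two partners at ωB97M-V/def2-TZVP//B3LYP-D3(BJ)/def2-SVP in the gas phase for the 4-fluorophenyl member, 26.7 kcal/mol, and that for the 4-chlorophenyl member, 26.6 kcal/mol, are about the same.

I turn to the cyano group and to the chlorine beside the joined carbon. Here, the barrier in electronic energy above the complex of the two partners at ωB97M-V/def2-TZVP//B3LYP-D3(BJ)/def2-SVP in the gas phase for the 3-cyanophenyl member, 25.7 kcal/mol, and that for the 2-chlorophenyl member, 26.3 kcal/mol, are about the same.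

Two groups remain, the one with two fluorines and the one with the ring of five atoms. Set side by side, the barrier in electronic energy above the complex of the two partners at ωB97M-V/def2-TZVP//B3LYP-D3(BJ)/def2-SVP in the gas phase for the oxazol-2-yl member, 24.7 kcal/mol, is lower than that for the 3,5-difluorophenyl member, 26.0 kcal/mol.

Across all six, the calculation spans a range of 2.0 kcal/mol between the lowest and the highest value of the barrier in electronic energy above the complex of the two partners at ωB97M-V/def2-TZVP//B3LYP-D3(BJ)/def2-SVP in the gas phase in the series.

Next I ask about the energy between the two ends of the path. Every member closes the same kind of ring, and the group on C8 is the one drawn difference. In rising order of the reaction energy in electronic energy between the minima at the two ends of the path at ωB97M-V/def2-TZVP//B3LYP-D3(BJ)/def2-SVP in the gas phase: the oxazol-2-yl member, -73.8 kcal/mol; the 3,5-difluorophenyl member, -70.1 kcal/mol, and the 3-cyanophenyl member, -69.9 kcal/mol, and the 4-chlorophenyl member, -69.5 kcal/mol, and the 2-chlorophenyl member, -69.3 kcal/mol, and the 4-fluorophenyl member, -69.3 kcal/mol, about the same.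

I leave that order standing beside the barriers and move on.

How far have N7-C3 and N1-C8 come at the transition state? I need the convention for that question. The charges are IAO charges and the bond orders are of Wiberg's kind, in the IAO basis, at B3LYP-D3(BJ)/def2-SVP.

The transition state is early in all six members.

I take the 4-fluorophenyl member as my starting case: N7-C3 has covered 21% of the way to its product bond order at the transition state of the 4-fluorophenyl member, and N1-C8 has covered 21% of the way to its product bond order.

At the transition state of the 4-fluorophenyl member, N1-C8 and N7-C3 are about equally far along.

The group with the ring of five atoms gets the same check. N7-C3 has covered 21% of the way to its product bond order at the transition state of the oxazol-2-yl member, and N1-C8 has covered 21% of the way to its product bond order.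

I look at the 2-chlorophenyl member on its own, with its chlorine beside the joined carbon. There, N7-C3 has covered 24% of the way to its product bond order at the transition state of the 2-chlorophenyl member, and N1-C8 has covered 20% of the way to its product bond order.

N7-C3 and N1-C8 are about equally far along at the transition state of the 2-chlorophenyl member.

The two members with substituents two ring bonds from the joined carbon come next. At the transition state of the 3-cyanophenyl member, N1-C8 and N7-C3 are about equally far along.

At the transition state of the 3,5-difluorophenyl member, N1-C8 and N7-C3 are about equally far along.

Another quantity now: the charge on the carbon that carries the varying group. What charge does C8 have at the transition state in each group of members? With a halogen on the opposite ring carbon, the calculation places -0.08 e on C8 at the transition state of the 4-fluorophenyl member and -0.08 e on C8 at the transition state of the 4-chlorophenyl member.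

With substituents two ring bonds from the joined carbon, I read -0.09 e on C8 at the transition state of the 3-cyanophenyl member and -0.08 e on C8 at the transition state of the 3,5-difluorophenyl member.

The remaining two members carry -0.08 e on C8 at the transition state of the 2-chlorophenyl member and -0.11 e on C8 at the transition state of the oxazol-2-yl member.

C8 has a partner across the forming ring. N1 is the atom that takes up the new bond to C8, and I go through the same groups for it. The computed charges for three members are -0.17 e on N1 at the transition state of the 4-fluorophenyl member, -0.17 e on N1 at the transition state of the 4-chlorophenyl member and -0.17 e on N1 at the transition state of the 3-cyanophenyl member.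

For the other three, I read -0.16 e on N1 at the transition state of the 3,5-difluorophenyl member, -0.15 e on N1 at the transition state of the 2-chlorophenyl member and -0.14 e on N1 at the transition state of the oxazol-2-yl member.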